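`c1coc([C:6](=[O:1])[SiH3:7])n1`

In the acylsilane as drawn, C6 is the reacting carbon, and three groups sit on it: the doubly bonded oxygen O1, the silyl group through Si7, and an oxazole ring through one of its carbons. The reaction is `c1coc([C:6](=[O:1])[SiH3:7])n1>>c1coc([C:6][O:1][SiH3:7])n1`. The step drawn here, read from left to right, is a 1,2-shift of silicon from carbon to oxygen in an acylsilane. The oxazole ring has five atoms: three carbons, one oxygen and one nitrogen. The ring carbon joined to C6 stands between the ring oxygen and the ring nitrogen, so each of those two ring atoms lies two bonds from C6. The other two ring carbons are joined to each other, and each carries one hydrogen. Si7 carries three hydrogens, and C6 is its one other neighbour. C6 bears no hydrogen. O1 has C6 as its single neighbour in the reactant. The reactant carries no formal charge. There is one molecule on each side of the arrow, and the change is confined to three atoms: C6, O1 and Si7. One bond forms and one breaks. Si7-C6 breaks. Si7-O1 forms. C6-O1 drops to a single bond, and the two atoms stay joined. The link from C6 to the ring is drawn as a single bond on both sides, and the ring itself is drawn the same on both sides. What is new in the product `[SiH3:7][O:1][C:6]c1ncco1` is the silicon-oxygen bond: O1 now bears Si7 and C6, while C6 bears just O1 and the ring, with two single bonds and no hydrogen, a carbene carbon as drawn. Counted from the reactant at its lowest located minimum; in this class one molecule passes through the saddle point; all at B3LYP-D3(BJ)/def2-SVP in the gas phase, the geometries and harmonic frequencies too. The energy that vibrations keep at absolute zero, the zero-point energy, differs between starting point and saddle point: that difference is added. A correction of -0.6 kcal/mol leads from 39.4 kcal/mol in electronic energy to 38.8 kcal/mol with zero-point energy. In the 81 reactions counted for this class the median correction is -0.7 kcal/mol, four in five from -1.1 kcal/mol to -0.4 kcal/mol. Among these reactions a correction of -0.7 kcal/mol brought the electronic barrier to the one with zero-point energy, within a margin of 0.4 kcal/mol, in at least four cases in five. Here: 38.7 kcal/mol with the median correction, 38.8 kcal/mol by the calculation: 0.1 kcal/mol apart, inside the margin.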